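`C/[CH:4]=[N+:9](/C)[O-:7].O=C1OC[CH:8]=[CH:2]1>>C[C@H:4]1[N:9](C)[O:7][C@@H:2]2C(=O)OC[C@H:8]12`

`C/[N+:9]([O-:7])=[CH:4]/C1CC1.O=C1OC[CH:8]=[CH:2]1>>C[N:9]1[O:7][C@@H:2]2C(=O)OC[C@@H:8]2[C@H:4]1C1CC1`

The two reactions shown share their class: either one, taken from left to right as drawn, is a 1,3-dipolar cycloaddition of a nitrone to an alkene.

The methyl member and the cyclopropyl member share their alkene, a ring of five atoms in which C2 and C8 are doubly bonded, with C2 attached to the ester carbonyl carbon and C8 to the ring's methylene carbon. They also share the nitrone core on the left-hand side: C4 is doubly bonded to N9, and N9 bears a methyl group and O7, with a positive formal charge on N9 and a negative one on O7. On the right-hand side of each reaction stands one neutral bicyclic product, in which a new ring of five atoms, C4, N9, O7, C2 and C8, shares the C2-C8 edge with the ring of the alkene. In both reactions two bonds form, C4-C8 and O7-C2. C4-N9 drops to a single bond, and C8-C2 drops to a single bond. The formal charges on N9 and O7 are gone. The one changed group is the substituent on C4: a methyl group in the methyl member, and a cyclopropyl group, joined through one ring carbon, in the cyclopropyl member. On the left-hand side it sits on C4, an atom of the double bond to N9; on the right-hand side it sits on the same atom, now a ring atom bonded to C8 and N9, and so directly on an atom whose bonds change.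

Lower means further towards the negative; at 1.0 kcal/mol or less apart, two reaction energies are too close to call; right-hand side less left-hand side, taken between the separate, relaxed molecules of the two sides: that is either member's reaction energy; only the level changes; the reaction energies stay electronic and in the gas phase; reactants and products keep the structures optimised at B3LYP-D3(BJ)/def2-SVP, at whichever level their energy is computed. The methyl member has a reaction energy of -14.1 kcal/mol at B3LYP/def2-SVP, the cyclopropyl member one of -14.4 kcal/mol; with a difference of 0.3 kcal/mol no lower member is named. The methyl member's reaction energy at B3LYP-D3(BJ)/def2-SVP amounts to -22.3 kcal/mol, the cyclopropyl member's to -23.8 kcal/mol: a difference of 1.5 kcal/mol, and the cyclopropyl member lies lower. The cyclopropyl member's reaction energy less the methyl member's equals the energy of an exchange on paper, in which the cyclopropyl member's reaction runs forwards and the methyl member's backwards. From B3LYP/def2-SVP to B3LYP-D3(BJ)/def2-SVP, -8.2 kcal/mol is the shift of the methyl member's reaction energy and -9.4 kcal/mol that of the cyclopropyl member's; the difference was -0.3 kcal/mol and becomes -1.5 kcal/mol: a change of 1.2 kcal/mol. From 654 reactions of this class 542 pairs were formed and counted: signs aside, the median is 7.2 kcal/mol for a reaction energy's shift and 0.6 kcal/mol for a difference's change, and 1.2 kcal/mol bounds the change in eight pairs out of ten; a lower member is named at B3LYP/def2-SVP in 382 pairs; at B3LYP-D3(BJ)/def2-SVP that member stays lower in 344, gives way in 2, and the call is too close in 36; the pairs counted for the class include this pair. Looking ahead to the next pair of this class, take the difference as it stands at B3LYP/def2-SVP and use that value at B3LYP-D3(BJ)/def2-SVP: eight pairs out of ten stay within 1.2 kcal/mol; in 344 of the 382 ranked pairs the lower member stays the same; one reaction energy alone shifts by 7.2 kcal/mol in the median, at least double the 0.6 kcal/mol of a difference; agreement between the two settings is counted; the accuracy of either level is a separate matter. This pair: a change of 1.2 kcal/mol in the difference, within the 1.2 kcal/mol that covers eight pairs in ten; at B3LYP/def2-SVP no lower member can be named, while at B3LYP-D3(BJ)/def2-SVP the cyclopropyl member lies lower.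

How often such an estimate holds was counted on some computed cases of the class; for further cases it may hold less often.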